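For the step `C[N+:3](=[CH2:2])[N-:5]C(=O)C(F)(F)F.C/[CH:1]=[CH:9]\OC(F)(F)F>>C[N:3]1[CH2:2][C@@H:1](C)[C@@H:9](OC(F)(F)F)[N:5]1C(=O)C(F)(F)F`, how far does the barrier move between two kinds of calculation on one set of geometries, where does this step stand among others of its class, and what allowance belongs to a next step of that class?

In `C[N+:3](=[CH2:2])[N-:5]C(=O)C(F)(F)F`, C2 is a methylene end doubly bonded to N3, N3 carries a methyl group and the formal positive charge, and its neighbour N5 carries the formal negative charge and a trifluoroacetyl group. In `C/[CH:1]=[CH:9]\OC(F)(F)F`, C1 bears a methyl group and one hydrogen, C9 bears one hydrogen and a trifluoromethoxy group through its oxygen, and the methyl group and that oxygen stand cis across the C1-C9 double bond.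

The step drawn here, read from left to right, is a 1,3-dipolar cycloaddition of an azomethine imine to an alkene.

Two bonds form: C2-C1 joins the methylene end to the carbon with the methyl group, and N5-C9 joins the acylated nitrogen to the carbon with the trifluoromethoxy group. C2-N3 drops to a single bond, and C1-C9 drops to a single bond. The transition state of the step is endo, with the methyl group on C1 as the reference group. The new molecule `C[N:3]1[CH2:2][C@@H:1](C)[C@@H:9](OC(F)(F)F)[N:5]1C(=O)C(F)(F)F` is neutral and holds a five-membered ring of N3, C2, C1, C9 and N5, with C1 and C9 as stereocentres.

On geometries from B3LYP-D3(BJ)/def2-SVP throughout: electronic energies in the gas phase, with barriers from the separated molecules. From B3LYP/def2-SVP to B3LYP-D3(BJ)/def2-SVP this step's barrier goes from 18.8 kcal/mol to 8.3 kcal/mol: by -10.5 kcal/mol. The moves of 339 steps computed alike in its class have the median -9.6 kcal/mol; between -10.8 kcal/mol and -8.3 kcal/mol fall eight of ten moves: this step lies inside that span. On a next step computed alike the B3LYP/def2-SVP barrier and the class's median together estimate the barrier that B3LYP-D3(BJ)/def2-SVP would give, allowance 1.3 kcal/mol: it held in eight of ten or more of these steps. Taken as it is, this step's barrier at B3LYP/def2-SVP misses the one at B3LYP-D3(BJ)/def2-SVP by 10.5 kcal/mol; the sum with the median, 9.2 kcal/mol, is 0.9 kcal/mol off, within the allowance. The 339 steps counted include this step. On the same geometries the more reliable ωB97M-V/def2-TZVP gives this step a barrier of 15.6 kcal/mol.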